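`Nc1nc(N)c2c(O[CH2:5][CH:1]3[CH2:4][CH2:7][N:2](S(=O)(=O)c4cccc5ccccc45)[CH2:3][CH2:6]3)cccc2n1`

The moving part of this molecule is the saturated ring C4-C7-N2-C3-C6-C1, which closes through the bond C1-C4: `Nc1nc(N)c2c(O[CH2:5][CH:1]3[CH2:4][CH2:7][N:2](S(=O)(=O)c4cccc5ccccc45)[CH2:3][CH2:6]3)cccc2n1`. N2 carries a sulfonyl group whose sulfur is bonded to a naphthalene ring. C1, across the ring from N2, carries C5, a methylene group that leads through an ether oxygen to a diaminoquinazoline ring system. No bond forms or breaks: this is a piperidine ring passing out of its chair. The chair is the one in which C5 on C1 is equatorial. The ring starts as a chair and ends as a twist-boat. Both aromatic groups ride at opposite ends of the ring while its atoms move. The origin of both geometries and energies is OrbMol v2 (a neural network potential).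

The forecaster, who saw only the drawing and the motion, began from the plain carbocyclic ring, whose passage from chair to twist-boat served as the reference for both the barrier and the end point. N2 carried a strongly electron-withdrawing arylsulfonyl group, which delocalised its lone pair and left the nitrogen flatter than an amine nitrogen, and the forecaster judged that this cut the torsional cost around C7-N2 and N2-C3. With no hydrogen on N2, eclipsing at those bonds also seemed weaker, which pointed to a slightly lower barrier and a slightly lower twist-boat. The alkoxymethyl arm on C1 was taken to add little strain, for it could sit on a pseudo-equatorial site in the twist-boat. The naphthalene sulfonyl group at the far end of the ring was thought to lose some of its strain against the hydrogens on C3 and C7 on twisting. Folding might also bring the two aromatic systems into slight contact in the gas phase, but the long span of the ring made that gain look minor. The forecaster therefore settled on a barrier a little under the carbocyclic value and a twist-boat somewhat nearer the chair than in the carbocycle.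

The energies come first, then the geometry. The zero is the first minimum, with gas-phase electronic energy. The ring makes a climb of 10.5 kcal/mol to the saddle point. The path started from one initial conformer. The step ends 4.2 kcal/mol above its start, leaving a return barrier of 6.3 kcal/mol. The potential stands in for ωB97M-V/def2-TZVPD. Two measures follow the path, the first for the ring as a whole and the second for the atom that bears the sulfonyl group. The total pucker of the ring moves from 0.55 Å through 0.54 Å in the transition structure to 0.76 Å. At the saddle point the total of the bond angles around N2 comes to 356°; it is about 355° in the chair and about 350° in the twist-boat. The forecast can now be set beside the calculation, one verdict for each quantity. On the barrier the forecaster gave 9.5 kcal/mol, which is 1.0 kcal/mol too low. For end minus start the guess stood at 4.6 kcal/mol, 0.4 kcal/mol too high. Both verdicts belong to the path described here. Other ways out of this chair, and the other chair, were not computed.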